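`[CH2:7]=[N+:2]=[N-:9].C[C:6]([N+](=O)[O-])=[CH2:8]>>C[C@@:6]1([N+](=O)[O-])[CH2:7][N:2]=[N:9][CH2:8]1`

`[CH2:7]=[N+:2]=[N-:9].CS[C:6](C)=[CH2:8]>>CS[C@:6]1(C)[CH2:7][N:2]=[N:9][CH2:8]1`

Each of the two reactions drawn here, read from left to right, is a 1,3-dipolar cycloaddition of a diazo compound to an alkene.

What stays the same: one partner is diazomethane in both reactions, the chain C7, N2, N9 with N2 in the middle. The alkene in both has a methylene end, C8, double-bonded to C6, and C6 carries a methyl group. Two bonds form, C7-C6 and N9-C8. No bond breaks outright; C7-N2 drops to a single bond, and so does C6-C8. The one change is the remaining substituent on C6: the nitro member has a nitro group there, attached through nitrogen, and the methylthio member has a methylthio group, attached through sulfur. Either way the group sits directly on an atom that gains a bond. Each product is a ring of five atoms, running C6, C7, N2, N9, C8, with a double bond between the two nitrogens. The methyl group and the varied group both stay on ring carbon C6.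

No lower barrier is named where the two lie within 1.0 kcal/mol; the barriers are given in electronic energy, in the gas phase; for either member a barrier is the height above the separated molecules; the geometries come from B3LYP-D3(BJ)/def2-SVP for both levels. At M06-2X/def2-TZVP the calculation gives 13.8 kcal/mol for the nitro member and 19.5 kcal/mol for the methylthio member; the nitro member's is the lower by 5.7 kcal/mol. The nitro member comes to a barrier of 13.1 kcal/mol at ωB97M-V/def2-TZVP, the methylthio member to one of 18.0 kcal/mol; the nitro member's is the lower by 4.9 kcal/mol. With the change of level the nitro member's barrier moves by -0.7 kcal/mol and the methylthio member's by -1.5 kcal/mol; the methylthio member's barrier less the nitro member's makes a gap of +5.7 kcal/mol before the change and of +4.9 kcal/mol after, a move of 0.8 kcal/mol. With 131 pairs of 148 reactions of this class counted, a gap moves by 0.3 kcal/mol in the median where a barrier moves by 1.2 kcal/mol (sizes alone), and by 0.6 kcal/mol or less in eight pairs of ten; the order that is called at M06-2X/def2-TZVP, in 109 pairs, stands at ωB97M-V/def2-TZVP in 108, is turned round in none and is too close to call in 1; this pair is one of those counted. Where a further pair of the class comes in, the gap at ωB97M-V/def2-TZVP is usually found within 0.6 kcal/mol of the gap at M06-2X/def2-TZVP; a single barrier is another matter: its median move, 1.2 kcal/mol, is at least twice the gap's, 0.3 kcal/mol; the 0.6 kcal/mol comes from the spread of the gaps' moves and says nothing of the error of either level. For this pair the gap's move is 0.8 kcal/mol: beyond the 0.6 kcal/mol that covers eight cases of ten; and the order stands: the lower barrier is the nitro member's at M06-2X/def2-TZVP and at ωB97M-V/def2-TZVP.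

How often such an estimate holds was counted on some computed cases of the class; for further cases it may hold less often.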